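Notes to self on the addition of `[CH2:5]=[N+:3]=[N-:1]` to `[CH2:9]=[C:2](C)COC`, giving `COC[C@@:2]1(C)[CH2:9][CH2:5][N:3]=[N:1]1`. Start from the drawing. C2 of the alkene carries a methyl group and a methoxymethyl group, while C9 is a plain methylene end. In the other partner, C5 is the methylene end and N1 the terminal nitrogen, with N3 between them. C5-C9 forms and N1-C2 forms, so a ring closes, and C9-C2 and C5-N3 each drop to a single bond. The reacting atoms form a ring of five atoms at the transition state.

What would one expect without a computer? The forecaster reasoned that the two alkyl-type groups on C2 make the alkene a somewhat poorer partner, so the barrier should sit a bit above that of a plain alkene. It thought that C2 becoming quaternary should add a further increment. The forecaster expected a strongly negative reaction energy because two pi bonds are traded for two sigma bonds, and it reasoned that the double substitution would take some of that back.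

Convention for everything below: barriers are counted from the separated molecules; unless something else is named they are given in electronic energy, in the gas phase, at ωB97M-V/def2-TZVP//B3LYP-D3(BJ)/def2-SVP. For the saddle point the calculation gives a 17.0 kcal/mol barrier in electronic energy above the separated molecules at ωB97M-V/def2-TZVP//B3LYP-D3(BJ)/def2-SVP in the gas phase. The blind forecast of 17.0 kcal/mol for the barrier in electronic energy above the separated molecules at ωB97M-V/def2-TZVP//B3LYP-D3(BJ)/def2-SVP in the gas phase was exactly right, which counts as a hit. On the energy of the product side, the blind forecast of -33.0 kcal/mol for the reaction energy in electronic energy between the separate, relaxed molecules of the two sides at ωB97M-V/def2-TZVP//B3LYP-D3(BJ)/def2-SVP in the gas phase was 8.4 kcal/mol too high.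

Now the other ways of quoting this barrier. Going from electronic energy to electronic energy with zero-point energy at B3LYP-D3(BJ)/def2-SVP in the gas phase raises the barrier, counted from the separated molecules, by 1.9 kcal/mol. The enthalpy of activation is the difference in enthalpy between the saddle point and the starting molecules. Going from electronic energy to enthalpy at B3LYP-D3(BJ)/def2-SVP in the gas phase moves the barrier, counted from the separated molecules, by 1.0 kcal/mol, which counts as about the same. With the harmonic treatment the same saddle point has a 30.4 kcal/mol barrier in free energy (harmonic, 1 atm) above the separated molecules at ωB97M-V/def2-TZVP//B3LYP-D3(BJ)/def2-SVP in the gas phase. Treating the low modes after Grimme leaves a 30.6 kcal/mol barrier in free energy (low modes after Grimme, 1 atm) above the separated molecules at ωB97M-V/def2-TZVP//B3LYP-D3(BJ)/def2-SVP in the gas phase. Changing the standard state leads to a 28.5 kcal/mol barrier in free energy (harmonic, 1 M) above the separated molecules at ωB97M-V/def2-TZVP//B3LYP-D3(BJ)/def2-SVP in the gas phase.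

Next the levels, on the same geometries: the barrier in electronic energy above the separated molecules in the gas phase, always with the saddle point and the minima on both sides as optimised at B3LYP-D3(BJ)/def2-SVP, comes to 13.1 kcal/mol at B3LYP-D3(BJ)/def2-SVP, 11.3 kcal/mol at B3LYP-D3(BJ)/6-31G(d), 15.8 kcal/mol at M06-2X/6-311+G(d,p), 14.2 kcal/mol at PBE0-D3(BJ)/def2-TZVP and 17.0 kcal/mol at ωB97M-V/def2-TZVP. Solvent models come at the end. Going from the gas phase to the SMD (solvation model based on density) continuum model of toluene at B3LYP-D3(BJ)/def2-SVP, in electronic energy, moves the barrier, counted from the separated molecules, by 0.8 kcal/mol, which counts as about the same. Going from the gas phase to the SMD (solvation model based on density) continuum model of acetonitrile at B3LYP-D3(BJ)/def2-SVP, in electronic energy, moves the barrier, counted from the separated molecules, by 0.8 kcal/mol, which counts as about the same.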